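`CN(C)C(=O)[N-:7]/[N+:2](C)=[N:6]/C.[CH:8]#[CH:5]`

Two bonds have to be made, N6-C8 and N7-C5, and nothing has to be broken outright: N6-N2 drops to a single bond, and C8-C5 drops from a triple to a double bond. The whole change, as drawn, is `CN(C)C(=O)[N-:7]/[N+:2](C)=[N:6]/C.[CH:8]#[CH:5]>>CN(C)C(=O)[N:7]1[N:2](C)[N:6](C)[CH:8]=[CH:5]1`.

One partner is `C/[N:6]=[N+:2](\C)[N-:7]C(=O)N(C)C`, an open chain of three nitrogens, running N7, N2, N6. N7, at one end of the chain, carries a formal negative charge and the dimethylamide group, whose carbonyl carbon is bonded directly to N7 and whose own nitrogen bears two methyl groups. N2, in the middle, carries a formal positive charge and a methyl group. N6, at the other end, carries a methyl group and is joined to N2 by the double bond of the chain. The two formal charges cancel, so the molecule is neutral overall.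

The other partner is ethyne, `[CH:8]#[CH:5]`, with C8 and C5 joined by a triple bond and each carrying one hydrogen. Those hydrogens are the only groups on the two carbons.

The product is `CN(C)C(=O)[N:7]1[CH:5]=[CH:8][N:6](C)[N:2]1C`, a five-membered ring of three nitrogens and two carbons. The three nitrogens stand in a row in the ring, and the two carbons complete the loop, with a double bond between them. Every group stays where it began: the dimethylamide group on N7, one methyl group on N2, the other on N6, and one hydrogen on each ring carbon. The formal charges of the chain are gone, and each ring nitrogen now has three single bonds.

36 reactions that we have computed ourselves make up a card of this reaction's class: each, as drawn, a 1,3-dipolar cycloaddition of an azimine to an alkyne, each with a path that joins its two ends; all of them pair an azimine with an internal alkyne or ethyne. Energies are electronic energies at ωB97M-V/def2-TZVP//B3LYP-D3(BJ)/def2-SVP in the gas phase; a barrier counts from the separated molecules. The card's median barrier is 13.7 kcal/mol, and eight of ten of its barriers lie between 8.0 kcal/mol and 21.5 kcal/mol. How far such an estimate carries, the members show: left out in turn and given the median of the others, they are missed by 3.5 kcal/mol on the mean; for 53% of them the estimate lies within two kcal/mol. This reaction's own estimate, made without it, is 13.5 kcal/mol. Its calculated barrier is 15.1 kcal/mol. Among the card's barriers this one lies inside the span that holds eight of ten. The estimate is 1.6 kcal/mol too low; this miss is smaller than the card's mean error, 3.5 kcal/mol. At the saddle point, for N6-C8 eight of ten of the card's reactions have 2.08 Å to 2.20 Å, the card estimates 2.16 Å, and the calculation gives 2.07 Å; for N7-C5 eight of ten of the card's reactions have 2.12 Å to 2.22 Å, the card estimates 2.19 Å, and the calculation gives 2.16 Å. By how far its bonds have changed, this is an early transition state.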